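In `C[C:3]1(C)[O:8][CH:9]=[C:6]1C1CCC1>>C[C:3](C)=[C:6](C1CCC1)[CH:9]=[O:8]` O8-C3 breaks, O8-C9 rises to a double bond, C6-C3 rises to a double bond and C9-C6 drops to a single bond; no bond forms between atoms that stand apart in the reactant. The reactant is a neutral four-membered ring that holds one oxygen atom and one carbon-carbon double bond. Within that ring, O8 is joined to C3 and C9, and C6 is joined to C3 and C9, with the double bond drawn between C9 and C6. C3 is a saturated carbon that bears two methyl groups and no hydrogen. C6 bears a cyclobutyl group, attached through one carbon of that saturated ring, and C9 bears one hydrogen atom. The product is an aldehyde with a carbon-carbon double bond next to its carbonyl group, and the ring that held the oxygen is gone. O8 now stands at the end of the chain as the carbonyl oxygen of C9, and C3 and C6 are the two carbons of the new alkene unit, with C6 bonded to the aldehyde carbon C9. Of this reaction's class 58 reactions are computed by us and summarised on a card (the numbers of one class's reactions, counted together); each is, as drawn, a four-electron ring opening of a 2H-oxete; all of them start from 2H-oxete, 3-methyl-2H-oxete, or a 2,2-dimethyl-2H-oxete with a group at position 3. Measured from the minimum at the reactant end of the path, every barrier here is an electronic energy at ωB97M-V/def2-TZVP//B3LYP-D3(BJ)/def2-SVP in the gas phase. The card's median barrier is 27.9 kcal/mol, and eight of ten of its barriers lie between 25.6 kcal/mol and 30.1 kcal/mol. For a member left out, the estimate by the others' median lies 1.4 kcal/mol from its calculated barrier on the mean; it comes within two kcal/mol for 76% of the members. This reaction's own estimate, made without it, is 27.9 kcal/mol. Computed for this reaction itself, the barrier is 30.1 kcal/mol. That lies at the upper edge of the span of the card's middle eight tenths, within 0.1 kcal/mol of that end. Estimate and calculation lie 2.2 kcal/mol apart, the estimate too low; on the mean the card errs by 1.4 kcal/mol, so this miss is the larger. At the saddle point, eight of ten of the card's reactions show O8-C3 at 2.06 Å to 2.12 Å; estimate 2.09 Å, calculation 2.07 Å.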